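Groups sit on every reacting carbon but one in this reaction: `C/[N+:7]([CH2-:1])=[CH:8]/C#N.CO/[CH:9]=[CH:2]/C>>CO[C@@H:9]1[CH2:1][N:7](C)[C@@H:8](C#N)[C@H:2]1C`. The step drawn here, read from left to right, is a 1,3-dipolar cycloaddition of an azomethine ylide to an alkene.

What does the ylide carry? C1 is a methylene end with two hydrogens and the formal negative charge. It is bonded to N7, which holds the formal positive charge and a methyl group. N7 is doubly bonded to C8, and C8 bears one hydrogen and the cyano group. The two ends of this unit are C1 and C8, with N7 between them.

What does the alkene carry? Its double bond joins C9 and C2. C9 bears one hydrogen and a methoxy group, attached through oxygen. C2 bears one hydrogen and a methyl group.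

Which bonds change? C8-C2 forms, joining the carbon with the cyano group to the carbon with the methyl group. C1-C9 forms, joining the methylene end to the carbon with the methoxy group. C2-C9 drops to a single bond, and so does N7-C8.

What is the product? It is a neutral five-membered ring of C1, C9, C2, C8 and N7, drawn with stereocentres at C9, C2 and C8.

Nothing was optimised in a solvent model: the gas-phase geometries are kept, and the energy in such a model is computed on them as they are; every barrier here is an electronic energy at B3LYP-D3(BJ)/def2-SVP; every barrier is taken from the separated molecules. In the gas phase this step's barrier is 3.4 kcal/mol; in a conductor-like polarizable continuum model of toluene it is 5.0 kcal/mol; the shift with the change of medium is +1.6 kcal/mol. In the class as counted, 112 steps, eight of ten shifts lie from +1.0 kcal/mol to +1.9 kcal/mol, around a median of +1.3 kcal/mol; this step, itself counted, lies within that span. When a further step of the class is taken up, to get the barrier in the conductor-like model of toluene, add 1.3 kcal/mol to the one in the gas phase, the margin being 0.6 kcal/mol, the farthest that the span runs from its median; no error of a continuum model is in that margin, only the spread of the shift. With this step's own numbers the rule reads 3.4 kcal/mol plus 1.3 kcal/mol, or 4.7 kcal/mol; the barrier computed in the conductor-like model of toluene is 5.0 kcal/mol; the two lie 0.3 kcal/mol apart, inside the margin; with nothing added the gap would be 1.6 kcal/mol.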